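Let us put the reaction on the board: `C[C:1](C)=[CH2:7].CN(N)[CH:4](C)[NH2:6]>>[H]/[N:6]=[C:4](\C)N(C)N.C[CH:1](C)[CH3:7]`. C1-H4 forms and C7-H6 forms, while H4-C4 breaks and H6-N6 breaks. C4-N6 rises to a double bond, and C1-C7 drops to a single bond. So two hydrogens change molecules in the same step: H4 travels from C4 to C1, and H6 travels from N6 to C7.

Look at the carbons that take part. C4 carries a methyl group, H4, N6 and a nitrogen that bears a methyl group and an amino group. C1 carries two methyl groups, and C7 is a methylene end. The saddle point of this step was optimised at B3LYP-D3(BJ)/def2-SVP, and so were the minima on both sides. At that saddle point the reacting atoms form a ring of six atoms: C1, H4, C4, N6, H6 and C7. Every other level we write down here is a single point on those structures.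

So what do we want to know? How high does this saddle point stand above the two separated molecules? What does that number come to at each level, and how far does it differ between levels? Energies are given in electronic energy at B3LYP-D3(BJ)/def2-SVP in the gas phase, unless something else is named, and a barrier is counted from the separated molecules.

We begin where the structures were optimised, and there the calculation finds a 31.9 kcal/mol barrier in electronic energy above the separated molecules at B3LYP-D3(BJ)/def2-SVP in the gas phase. Take away the dispersion term and keep the basis set, and on those geometries we have a 40.0 kcal/mol barrier in electronic energy above the separated molecules at B3LYP/def2-SVP//B3LYP-D3(BJ)/def2-SVP in the gas phase. Now we leave that basis set behind and write a new line on the board, which reads as a 43.1 kcal/mol barrier in electronic energy above the separated molecules at M06-2X/def2-TZVP//B3LYP-D3(BJ)/def2-SVP in the gas phase. The last line of our column holds a 43.5 kcal/mol barrier in electronic energy above the separated molecules at ωB97M-V/def2-TZVP//B3LYP-D3(BJ)/def2-SVP in the gas phase.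

Now the other end of the step, the separated products against the separated reactants. We start again from the level of the optimisation, with a reaction energy in electronic energy between the separate, relaxed molecules of the two sides at B3LYP-D3(BJ)/def2-SVP in the gas phase that comes to -18.0 kcal/mol. Beside it we note a reaction energy in electronic energy between the separate, relaxed molecules of the two sides at B3LYP/def2-SVP//B3LYP-D3(BJ)/def2-SVP in the gas phase that comes to -18.3 kcal/mol. The next line carries a reaction energy in electronic energy between the separate, relaxed molecules of the two sides at M06-2X/def2-TZVP//B3LYP-D3(BJ)/def2-SVP in the gas phase that comes to -15.5 kcal/mol. We close the column with a reaction energy in electronic energy between the separate, relaxed molecules of the two sides at ωB97M-V/def2-TZVP//B3LYP-D3(BJ)/def2-SVP in the gas phase that comes to -16.0 kcal/mol.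

Back to the barrier column, and this time we take each line against the line we began with. How large is each gap, and which way does it run? The dispersion term comes up for discussion here, in the order we used for the levels. At B3LYP-D3(BJ)/def2-SVP, in electronic energy, the D3(BJ) dispersion term lowers the barrier, counted from the separated molecules, by 8.1 kcal/mol. Then we turn to the two remaining single points, one at a time. Set against B3LYP-D3(BJ)/def2-SVP, M06-2X/def2-TZVP//B3LYP-D3(BJ)/def2-SVP raises the barrier, counted from the separated molecules, by 11.2 kcal/mol, both in electronic energy in the gas phase. And for the last line on the board, set against B3LYP-D3(BJ)/def2-SVP, ωB97M-V/def2-TZVP//B3LYP-D3(BJ)/def2-SVP raises the barrier, counted from the separated molecules, by 11.6 kcal/mol, both in electronic energy in the gas phase.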